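Groups at the reacting atoms come straight off the drawing: `CC(=O)O[C@H:8]1[CH:5]=[CH:4][CH2:2][S:9]1(=O)=O>>CC(=O)O/[CH:8]=[CH:5]/[CH:4]=[CH2:2].O=[S:9]=O`. As drawn, from left to right, this step is a cheletropic loss of sulfur dioxide from a 3-sulfolene to a diene. The left side is one molecule, a five-membered ring of one sulfur and four carbons. S9 is the ring's sulfonyl sulfur, carrying two oxo oxygens, and its two ring bonds run to C8 and C2. C8 carries an acetoxy group through its oxygen, plus one hydrogen and the bond to S9, and it is drawn as a stereocentre. C2 is a ring methylene bonded to S9. C5 and C4 are the two carbons of the ring's double bond. The right side has two molecules. One is sulfur dioxide, `O=[S:9]=O`: S9 with its two oxygens, now bonded to neither carbon. The other is the open-chain diene `CC(=O)O/[CH:8]=[CH:5]/[CH:4]=[CH2:2]`, a four-carbon chain running C8, C5, C4, C2, with the acetoxy group at the C8 end and a methylene at the C2 end. Across C8-C5 the diene is drawn trans, with the acetoxy oxygen and C4 on opposite sides, and the right side holds no stereocentre. C8-S9 breaks and C2-S9 breaks. C8-C5 rises to a double bond, C4-C2 rises to a double bond, and C5-C4 drops to a single bond. Throughout this class one molecule becomes two; the geometries, the harmonic frequencies and the energies all come from one level, B3LYP-D3(BJ)/def2-SVP in the gas phase; for both reaction energies the reactant side's energy is taken off the product side's: a difference between the separate, relaxed molecules of the two sides. The electronic reaction energy of this step, 3.0 kcal/mol, becomes -0.6 kcal/mol with zero-point energy: the correction amounts to -3.6 kcal/mol. The correction is a change in zero-point energy, the energy that every vibration keeps even at absolute zero: two molecules made from one have fewer vibrations together than the one had. Across all classes, over 8,144 computed steps in which one molecule becomes two (none larger than 24 non-hydrogen atoms), the median of the corrections is -3.8 kcal/mol and four in five fall between -5.0 kcal/mol and -2.4 kcal/mol; a step of an unknown class can go by this: take 3.8 kcal/mol off its electronic reaction energy, give or take 1.4 kcal/mol. Within the class, over 493 counted steps, the correction has its median at -3.5 kcal/mol; -3.8 kcal/mol to -3.2 kcal/mol holds four of five; the step told here stands inside that range. The class's rule gives a further step's reaction energy with zero-point energy as its electronic reaction energy less 3.5 kcal/mol, give or take 0.3 kcal/mol (how far that range reaches from its median); what the margin covers is the correction's spread, not the error of a reaction energy. On this step the coarser rule gives -0.8 kcal/mol against -0.6 kcal/mol computed: 0.2 kcal/mol apart, inside the coarser rule's margin of 1.4 kcal/mol. By the class's rule the estimate is 3.0 kcal/mol less 3.5 kcal/mol, or -0.5 kcal/mol: a gap of 0.1 kcal/mol to the computed -0.6 kcal/mol, inside that rule's margin of 0.3 kcal/mol; the nearer estimate is the class's. For steps of this kind the more reliable ωB97M-V/def2-TZVP puts the electronic reaction energy about 9 kcal/mol higher than B3LYP-D3(BJ)/def2-SVP does, which would make it about +12 kcal/mol for this step. With zero-point energy that makes about +8 kcal/mol, which is uphill, not downhill.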